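`C1CC[C:8]([CH3:9])([O:3][CH:2]=[O:4])C1`

Look at the groups around C8 in this drawing: `C1CC[C:8]([CH3:9])([O:3][CH:2]=[O:4])C1>>C1CC[C:8](=[CH2:9])C1.[O:3]=[CH:2][OH:4]`. The step drawn here, read from left to right, is an ester pyrolysis (syn elimination of an acid from a carboxylic or carbonic ester). What sits on C8 on the left? You see two ring carbons of a five-membered ring, the methyl carbon C9 and the ester oxygen O3, and you find no hydrogen there. C2 carries one hydrogen, O3 and the carbonyl oxygen O4. The starting molecule, `[CH3:9][C:8]1([O:3][CH:2]=[O:4])CCCC1`, is the methylcyclopentyl ester of formic acid. What stands on the right? You have two separate molecules: the alkene methylenecyclopentane, `[CH2:9]=[C:8]1CCCC1`, with C9 as its methylene end, and formic acid, `[O:3]=[CH:2][OH:4]`. Which bond is new? H9-O4 forms: H9 passes from C9 to O4. Which bonds are gone? H9-C9 breaks, and C8-O3 breaks. C9-C8 rises to a double bond. In the acid, O3-C2 rises to a double bond and C2-O4 drops to a single bond. The comparison is of electronic energies in the gas phase; both levels are run on one set of geometries, from B3LYP-D3(BJ)/def2-SVP; each reaction energy is taken between the separate, relaxed molecules of the two sides. This step's reaction energy reads 22.0 kcal/mol at B3LYP-D3(BJ)/def2-SVP and 16.4 kcal/mol at B3LYP-D3(BJ)/def2-TZVP; the shift is -5.6 kcal/mol. Among the 220 steps counted for this class, shifts run from -6.3 kcal/mol to -4.7 kcal/mol in eight cases of ten, with a median of -5.3 kcal/mol; this step, one of those counted, lies inside that span. As to a further step of the class, take 5.3 kcal/mol off the value at B3LYP-D3(BJ)/def2-SVP, and the result estimates that step's reaction energy at B3LYP-D3(BJ)/def2-TZVP, give or take 1.0 kcal/mol (how far that span reaches from its median); the margin tells how well the one level can stand in for the other in this class, not how accurate either is. Applied to this step, the rule turns 22.0 kcal/mol into 16.7 kcal/mol (less 5.3 kcal/mol); the value computed at B3LYP-D3(BJ)/def2-TZVP is 16.4 kcal/mol; the two values lie 0.3 kcal/mol apart, inside the margin.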